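I start from the drawing: `CC[C@:4]1(c2cccc(Cl)c2)[CH2:5][C:8](=O)[O:7]1>>CC[C:4](c1cccc(Cl)c1)=[O:7].O=[C:8]=[CH2:5]`. The first thing the forecaster thought about was the substitution at C4. I look there too. C4 carries an ethyl group and a chlorophenyl ring. It is bonded to O7 and to C5. C5 is a methylene group between C4 and C8. C8 carries the carbonyl oxygen and is bonded to O7. The reactant holds a four-membered ring.

As drawn, from left to right, this step is a [2+2] cycloreversion of a beta-lactone to a ketene and a carbonyl compound.

I list the changes one by one. C5-C4 breaks. O7-C8 breaks. C5-C8 rises to a double bond in the ketene. C4-O7 rises to a double bond in the ketone. That is all the drawing gives me, so I turn to the forecaster's line of thought.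

The forecaster reasoned that a stretched C5-C4 would leave positive character on C4. The aryl ring and the oxygen lone pair should both stabilise that positive character. Negative character on C5 should sit next to the carbonyl at C8. So the forecaster expected C5-C4 to be stretched a long way at the transition state. The forecaster judged the acyl oxygen link O7-C8 to be reluctant to break and expected it to be only slightly lengthened there.

Next came the energy. The forecaster argued that the fragmentation would be uphill. A cyclic ester would be traded for a ketone and a ketene, and the forecaster thought of that ketene as a high-energy cumulene. Opening the small ring should repay only part of that cost. The aryl group at C4 should lower the cost and should leave some of it in place. The forecaster inferred a number for the barrier from this balance. The forecaster concluded that the transition state would be late because the step should be endothermic and C5-C4 should be largely broken there.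

Now I go to the calculation and take one item at a time. I begin with the carbon-carbon ring bond. The computed path starts with C5-C4 measuring 1.55 Å at the reactant end of the path. It reaches C5-C4 measuring 2.42 Å at the transition state. The forecast of 2.30 Å for C5-C4 is 0.12 Å shorter than the calculated value and counts as a hit.

Now the carbon-oxygen ring bond. The optimised structures give O7-C8 measuring 1.37 Å at the reactant end of the path. The saddle of the path has O7-C8 measuring 1.62 Å at the transition state. The forecast of 1.80 Å for O7-C8 is 0.18 Å longer than the calculated value.

Lengths alone leave me with one question. How far has each bond come? For that I need a common measure. Bond orders are Wiberg bond orders in the IAO basis and charges are IAO charges, at B3LYP-D3(BJ)/def2-SVP. I compare the two breaking bonds directly. The bond order of C5-C4 at the transition state, 0.28, is smaller than that of O7-C8, 0.60. Then I put each on its own scale. C5-C4 has made 71% of its change in bond order at the transition state. Likewise, O7-C8 has made 43% of its change in bond order. C5-C4 is further along than O7-C8 at the transition state. On average the two breaking bonds stand at 57% of their change in bond order at the transition state. The blind forecast that the transition state would be late does not hold: this is a central transition state.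

What about the two bonds that end up double? I read them at the same point of the path. The calculation assigns a bond order of 1.37 for C5-C8 at the transition state and a bond order of 1.27 for C4-O7.

I check the charges next, each atom at both ends of the climb. The path opens with C4 with a charge of 0.23 e at the reactant end of the path and comes to C4 with a charge of 0.35 e at the transition state. Its neighbour in the breaking bond starts as C5 with a charge of -0.33 e at the reactant end of the path and comes to C5 with a charge of -0.45 e at the transition state.

Is there any stop on the way? The path runs in one stage.

That leaves the energy, and I have held it back until now. Unless something else is named, an energy here is an electronic energy at ωB97M-V/def2-TZVP on geometries from B3LYP-D3(BJ)/def2-SVP in the gas phase, and a barrier is counted from the reactant at its lowest located minimum. I begin with the two ends of the step. Between them the calculation has a 27.6 kcal/mol reaction energy in electronic energy between the separate, relaxed molecules of the two sides at ωB97M-V/def2-TZVP//B3LYP-D3(BJ)/def2-SVP in the gas phase. Then I ask how high the pass is. The computed climb comes out as a barrier of 55.2 kcal/mol in electronic energy above the reactant at its lowest located minimum at ωB97M-V/def2-TZVP//B3LYP-D3(BJ)/def2-SVP in the gas phase. The blind forecast of 50.0 kcal/mol for the barrier in electronic energy above the reactant at its lowest located minimum at ωB97M-V/def2-TZVP//B3LYP-D3(BJ)/def2-SVP in the gas phase lies 5.2 kcal/mol under the calculated value.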